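`CC(C)C[C@@:3]1([N:4](C)C)[N:5]=[N:2]1`

Study note, reading the drawing before anything else. C3 carries two groups outside the ring: an isobutyl group, bonded through its methylene carbon, and a dimethylamino group, bonded through N4. N2 and N5 are bonded to each other and to C3 alone. The reaction as drawn is `CC(C)C[C@@:3]1([N:4](C)C)[N:5]=[N:2]1>>CC(C)C[C:3][N:4](C)C.[N:5]#[N:2]`. The step drawn here, read from left to right, is a loss of dinitrogen from a diazirine to a carbene.

The reactant `CC(C)C[C:3]1([N:4](C)C)[N:5]=[N:2]1` has a three-membered ring made up of C3, N2 and N5, with a double bond between the two nitrogens. Two bonds break in this step, C3-N5 and C3-N2. N5 and N2 make up the second product, the dinitrogen `[N:5]#[N:2]`, in which N5-N2 is drawn as a triple bond. The other product is `CC(C)C[C:3][N:4](C)C`. Its carbene carbon is C3, with two neighbours as drawn in place of the four it has in the reactant: the methylene carbon of the isobutyl group and N4.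

Barriers are heights above the reactant at its lowest located minimum; barriers are told in electronic energy, at B3LYP-D3(BJ)/def2-SVP; no structure was relaxed in a solvent model: each such model acts on the gas-phase geometries as they are. This step's barrier is 15.6 kcal/mol in a conductor-like polarizable continuum model of acetonitrile and 15.8 kcal/mol in the SMD (solvation model based on density) continuum model of acetonitrile; that makes a shift of +0.2 kcal/mol. With 105 steps of this class counted, this change of model moves the barrier by +0.6 kcal/mol in the median; +0.1 kcal/mol to +1.0 kcal/mol covers eight of ten steps; this step belongs to those counted and lies within that span. When a further step of the class is taken up, add 0.6 kcal/mol to the value in the conductor-like model of acetonitrile, and the result estimates that step's barrier in the SMD model of acetonitrile, in most cases within 0.5 kcal/mol, the span's greatest distance from the median; the margin takes up the spread of the shift: how near a continuum model comes to a real solvent is another matter; the margin of this class is larger than half of its median shift (0.5 kcal/mol against 0.6 kcal/mol): in eight of ten counted steps the barrier shifts the same way, by +0.1 kcal/mol at one end and +1.0 kcal/mol at the other. For the step at hand, 15.6 kcal/mol plus 0.6 kcal/mol gives 16.2 kcal/mol; the calculation in the SMD model of acetonitrile gives 15.8 kcal/mol, and that leaves 0.4 kcal/mol, inside the margin; had nothing been added, only 0.2 kcal/mol would lie between the two: this step is served better without the rule.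

How often such an estimate holds was counted on some computed cases of the class; for further cases it may hold less often.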